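`C[C:6]1=[CH:1]C[CH:5]=[CH:8]1.CCC[CH:2]=[O:4]`

The bonds to be made are C5-C2 and C1-O4, and the step as drawn is `C[C:6]1=[CH:1]C[CH:5]=[CH:8]1.CCC[CH:2]=[O:4]>>CCC[C@H:2]1[C@@H:5]2C[C@@H:1]([C:6](C)=[CH:8]2)[O:4]1`. The carbon-oxygen double bond C2-O4 drops to a single bond. In the five-membered ring of the diene, C5-C8 and C6-C1 drop to single bonds, and C8-C6 rises to a double bond. The methyl group stands on C6, and the propyl group stands on C2. Between C1 and C5 the product then has three bridges: the methylene carbon, the pair C6 and C8, and the pair O4 and C2. As drawn, from left to right, this step is a hetero-Diels-Alder reaction of a diene with a heterodienophile. At the transition state the reacting atoms form a ring of six atoms, and the arrangement is endo, with propyl as the reference group.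

That leaves the open questions. How high does the saddle point stand above the two starting molecules? How much does that figure move when the same structures are priced with another method? What does a solvent model do to it? And where does the step end?

Energies are given in electronic energy at ωB97M-V/def2-TZVP//B3LYP-D3(BJ)/def2-SVP in the gas phase and a barrier is counted from the separated molecules, unless something else is named. For this endo saddle point the calculation gives a barrier that comes to 22.1 kcal/mol above the separated molecules, in electronic energy at ωB97M-V/def2-TZVP//B3LYP-D3(BJ)/def2-SVP in the gas phase.

Now keep the structures and swap the method. On the geometries optimised at B3LYP-D3(BJ)/def2-SVP, the saddle point's and those of the minima on both sides, the barrier in electronic energy above the separated molecules in the gas phase comes to 18.1 kcal/mol at B3LYP-D3(BJ)/def2-SVP, 16.9 kcal/mol at B3LYP-D3(BJ)/6-31G(d), 15.5 kcal/mol at PBE0-D3(BJ)/def2-SVP, 22.8 kcal/mol at ωB97X-D/6-311+G(d,p) and 22.1 kcal/mol at ωB97M-V/def2-TZVP. Next, the same comparison as differences. Staying with the same functional and changing only the basis set, with B3LYP-D3(BJ)/def2-SVP as the reference, B3LYP-D3(BJ)/6-31G(d)//B3LYP-D3(BJ)/def2-SVP gives a barrier, counted from the separated molecules, that is 1.2 kcal/mol lower, in electronic energy in the gas phase. Keeping the basis set and changing the functional, with B3LYP-D3(BJ)/def2-SVP as the reference, PBE0-D3(BJ)/def2-SVP//B3LYP-D3(BJ)/def2-SVP gives a barrier, counted from the separated molecules, that is 2.6 kcal/mol lower, in electronic energy in the gas phase. Changing both, with B3LYP-D3(BJ)/def2-SVP as the reference, ωB97X-D/6-311+G(d,p)//B3LYP-D3(BJ)/def2-SVP gives a barrier, counted from the separated molecules, that is 4.7 kcal/mol higher, in electronic energy in the gas phase.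

Next come the solvent models, one solvent at a time. The barrier, counted from the separated molecules, rises by 1.3 kcal/mol on the way from the gas phase into a conductor-like polarizable continuum model of acetonitrile, at B3LYP-D3(BJ)/def2-SVP, in electronic energy. With the second model of that solvent, the barrier, counted from the separated molecules, rises by 2.1 kcal/mol on the way from the gas phase into the SMD (solvation model based on density) continuum model of acetonitrile, at B3LYP-D3(BJ)/def2-SVP, in electronic energy. Turning to the other solvent, the barrier, counted from the separated molecules, moves by 0.7 kcal/mol on the way from the gas phase into a conductor-like polarizable continuum model of toluene, at B3LYP-D3(BJ)/def2-SVP, in electronic energy: the two values count as about the same. With its second model, the barrier, counted from the separated molecules, rises by 1.7 kcal/mol on the way from the gas phase into the SMD (solvation model based on density) continuum model of toluene, at B3LYP-D3(BJ)/def2-SVP, in electronic energy.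

That leaves the other end of the path, the bridged product `CCC[C@@H]1O[C@H]2C[C@@H]1C=C2C`. The step has a -4.4 kcal/mol reaction energy between the minima at the two ends of the path, in electronic energy at B3LYP-D3(BJ)/def2-SVP in the gas phase. The path shows a -7.2 kcal/mol reaction energy between the minima at the two ends of the path, in electronic energy at ωB97M-V/def2-TZVP//B3LYP-D3(BJ)/def2-SVP in the gas phase.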